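Read the drawing outward from the reacting atoms: `[CH3:5][OH:1].C/[CH:8]=[N:3]/c1ccc(F)cc1>>[CH2:5]=[O:1].C[CH2:8][NH:3]c1ccc(F)cc1`. As drawn, from left to right, this step is an uncatalysed transfer of two hydrogens from an alcohol to an imine.

The alcohol is methanol. Its carbon, C5, carries O1 and three hydrogens, one of them named H5, and no other carbon is attached to it. O1 carries H1 and is otherwise bonded to C5 alone. The imine is built around the carbon-nitrogen double bond C8-N3. C8 carries a methyl group and one hydrogen. N3 carries a para-fluorophenyl group: a six-membered carbon ring with the fluorine on the ring carbon opposite the one bonded to N3. N3 bears no hydrogen as drawn. Neither molecule carries a formal charge.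

The two hydrogens that change partners sit on neighbouring atoms of the alcohol, C5 and O1. The two atoms that receive them, C8 and N3, are neighbours in the imine. H5-C5 breaks and H5-C8 forms, so H5 ends on C8. O1-H1 breaks and H1-N3 forms, so H1 ends on N3. In the same step, C5-O1 rises to a double bond and C8-N3 drops to a single bond. The methyl group, the ring and its fluorine appear unchanged on the right of the drawing.

The alcohol has become formaldehyde, with a new carbon-oxygen double bond. The imine has become a secondary amine: C8 now bears a new bond to hydrogen, and N3 bears one as well.

Both barriers count from the separated molecules, at B3LYP-D3(BJ)/def2-SVP in the gas phase, with geometries and harmonic frequencies of that level; in this class two molecules meet at the saddle point. Vibrations keep half a quantum each even at absolute zero: the zero-point energy; its change on the way to the saddle point goes into the barrier. The barrier goes from 18.5 kcal/mol in electronic energy to 17.3 kcal/mol with zero-point energy: by -1.2 kcal/mol. 76 reactions counted for the class: a median correction of -1.3 kcal/mol, four in five between -2.0 kcal/mol and -0.7 kcal/mol. What to try on a further reaction of the class: take off 1.3 kcal/mol, allow a margin of 0.7 kcal/mol; at least four cases in five stayed inside that. 18.5 kcal/mol less 1.3 kcal/mol leaves 17.2 kcal/mol; computed: 17.3 kcal/mol; the gap, 0.1 kcal/mol, lies inside the margin.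

How often such an estimate holds was counted on some computed cases of the class; for further cases it may hold less often.

This step's electronic barrier is better taken from ωB97M-V/def2-TZVP, which on the same geometries gives 29.7 kcal/mol.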